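`C/[CH:4]=[CH:6]\[CH2:9][O:2]/[CH:7]=[CH:5]/Br`

The forecaster thought first of a single ring of six reacting atoms, C4, C6, C9, O2, C7 and C5, passing through a chair. What can be read off `C/[CH:4]=[CH:6]\[CH2:9][O:2]/[CH:7]=[CH:5]/Br` without any guess? An ether oxygen O2 joins an allyl part, C9, C6 and C4, to a vinyl part, C7 and C5. C4 bears a methyl group and C5 bears the bromine. In the product `C[C@@H:4]([CH:6]=[CH2:9])[C@H:5](Br)[CH:7]=[O:2]` the bond C5-C4 forms, O2-C9 breaks, C4-C6 and C7-C5 drop to single bonds, C7-O2 rises to a double bond and C9-C6 rises to a double bond.

The forecaster reasoned that the cis geometry on one side and the trans geometry on the other would force either the methyl group or the bromine into a pseudoaxial place in the chair. That should lift the barrier somewhat above that of the unsubstituted parent. The forecaster argued that the bromine would make C5 a poorer partner for the new bond, while it thought the methyl group would help C4 as the carbon-oxygen bond loosens. It reasoned that the two effects would offset each other, so it expected a barrier in the usual range for this kind of rearrangement. On geometry, the forecaster expected breaking to run somewhat beyond making, with the carbon-oxygen bond stretched and the new carbon-carbon contact still long. The forecaster thought that the formation of a carbonyl group would pull the saddle point toward the reactant side, yet it judged that the reorganisation of the bonds would be appreciable, and it concluded that the transition state should be called central.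

What has to be known to test the geometry? Start with the reference lengths of the two bonds. The optimised structures have an O2-C9 distance of 1.43 Å at the reactant end of the path and a C5-C4 distance of 1.54 Å at the product end of the path. How far apart are the two carbon atoms at the saddle point? The calculation finds a C5-C4 distance of 2.43 Å at the transition state. The forecast of 2.25 Å for C5-C4 came out 0.18 Å too short. And the ether bond? It shows an O2-C9 distance of 1.98 Å. On this length, the forecast of 1.95 Å for O2-C9 came out 0.03 Å too short, which counts as a hit.

A length alone does not say how much bonding is left, and a definition is needed: by bond order is meant the Wiberg bond order in the IAO basis, by charge the IAO charge, at B3LYP-D3(BJ)/def2-SVP. The computed saddle point has a bond order of 0.27 for C5-C4 at the transition state and a bond order of 0.38 for O2-C9. Set against the whole change, C5-C4 stands at 27% of its change in bond order, and O2-C9 stands at 59% of its change in bond order. For the pair, on average the two forming and breaking bonds stand at 43% of their change in bond order. Where on the path does that put the saddle point? The blind forecast that the transition state would be central holds: the transition state is central.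

How high is the climb? A convention comes before any energy: unless something else is named, an energy here is an electronic energy at ωB97M-V/def2-TZVP on geometries from B3LYP-D3(BJ)/def2-SVP in the gas phase, and a barrier is counted from the minimum at the reactant end of the path. The reaction ends with a -19.0 kcal/mol reaction energy in electronic energy between the minima at the two ends of the path at ωB97M-V/def2-TZVP//B3LYP-D3(BJ)/def2-SVP in the gas phase. Getting there means crossing a 28.9 kcal/mol barrier in electronic energy above the minimum at the reactant end of the path at ωB97M-V/def2-TZVP//B3LYP-D3(BJ)/def2-SVP in the gas phase. As for the height, the blind forecast of 27.0 kcal/mol for the barrier in electronic energy above the minimum at the reactant end of the path at ωB97M-V/def2-TZVP//B3LYP-D3(BJ)/def2-SVP in the gas phase came out 1.9 kcal/mol too low, which counts as a hit.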